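`OCC[C:8](=[O:9])[CH2:6][OH:1]`

Bookkeeping for this step: C8-H6 forms and O9-H1 forms, while C6-H6 breaks and O1-H1 breaks. Two bonds are made and two are broken, and both of the atoms that move are hydrogens.

The starting material is `O=C(CO)CCO`, with labels `OCC[C:8](=[O:9])[CH2:6][OH:1]`. C8 is the ketone carbon and O9 its oxygen. Next to it stands C6, which carries H6 and the hydroxyl oxygen O1, and O1 carries H1. The product is `O=C[C@@H](O)CCO`, with labels `OCC[C@H:8]([OH:9])[CH:6]=[O:1]`. There the former H6 stands on C8, the former H1 stands on O9, and C6 is an aldehyde carbon. As drawn, C6-O1 rises to a double bond and C8-O9 drops to a single bond. The carbonyl group has changed places with the hydroxyl group on the neighbouring carbon. The hydroxyethyl chain on C8 takes no part. C8 is a stereocentre in the product.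

At the saddle point the reacting atoms form a ring of six atoms: O1, H1, O9, C8, H6 and C6.

The saddle point and the minima on both sides were optimised at B3LYP-D3(BJ)/def2-SVP; the other levels are single points on those geometries. Questions for later use: how high is the barrier at the geometry's own level? What does each of the other levels give for it? What is the reaction energy at each level?

Convention for these notes: what follows is electronic energy at B3LYP-D3(BJ)/def2-SVP in the gas phase wherever nothing else is named, with each barrier counted from the minimum at the reactant end of the path.

Barriers come next in my notes: with the saddle point and the minima on both sides kept as optimised at B3LYP-D3(BJ)/def2-SVP, the barrier in electronic energy above the minimum at the reactant end of the path in the gas phase comes to 43.8 kcal/mol at B3LYP-D3(BJ)/def2-SVP, 46.5 kcal/mol at M06-2X/def2-TZVP and 45.7 kcal/mol at ωB97M-V/def2-TZVP.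

Now the reaction energies. At the geometry's own level the calculation finds a 5.6 kcal/mol reaction energy in electronic energy between the minima at the two ends of the path at B3LYP-D3(BJ)/def2-SVP in the gas phase. The next level has a 5.0 kcal/mol reaction energy in electronic energy between the minima at the two ends of the path at M06-2X/def2-TZVP//B3LYP-D3(BJ)/def2-SVP in the gas phase. The third one yields a 5.3 kcal/mol reaction energy in electronic energy between the minima at the two ends of the path at ωB97M-V/def2-TZVP//B3LYP-D3(BJ)/def2-SVP in the gas phase.

Then the shifts against the geometry's own level, in the same order of levels. In electronic energy in the gas phase, the change from B3LYP-D3(BJ)/def2-SVP to M06-2X/def2-TZVP//B3LYP-D3(BJ)/def2-SVP raises the barrier, counted from the minimum at the reactant end of the path, by 2.7 kcal/mol. In electronic energy in the gas phase, the change from B3LYP-D3(BJ)/def2-SVP to ωB97M-V/def2-TZVP//B3LYP-D3(BJ)/def2-SVP raises the barrier, counted from the minimum at the reactant end of the path, by 1.9 kcal/mol.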